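The bonds to be made and changed carry their atom labels in the reaction as drawn: `O=S(=O)(c1ccccc1)[CH:8]=[N+:4]=[N-:2].c1coc([C:1]#[CH:9])n1>>O=S(=O)(c1ccccc1)[C@@H:8]1[N:4]=[N:2][CH:9]=[C:1]1c1ncco1`. The step drawn here, read from left to right, is a 1,3-dipolar cycloaddition of a diazo compound to an alkyne. Two bonds form, C8-C1 and N2-C9, and each joins one molecule to the other. C8-N4 drops to a single bond. C1-C9 is a triple bond in the alkyne and a double bond in the product. No drawn bond breaks outright, and no atom leaves.

The diazo compound is `[N-:2]=[N+:4]=[CH:8]S(=O)(=O)c1ccccc1`. Its chain of three atoms runs C8, N4, N2. C8 carries one hydrogen and the sulfur of a phenylsulfonyl group, and that sulfur holds two oxygens and a phenyl ring. N4 carries the formal positive charge, and N2, at the open end of the chain, carries the formal negative charge.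

The alkyne is `[CH:9]#[C:1]c1ncco1`. C1 is the inner alkyne carbon, bonded to the oxazole ring at the ring carbon between the ring oxygen and the ring nitrogen. C9 is the outer alkyne carbon and carries one hydrogen. The new carbon-carbon bond therefore links the sulfonyl-bearing carbon to the oxazole-bearing carbon, and the new nitrogen-carbon bond links the open end of the chain to the hydrogen-bearing alkyne carbon.

The product is `O=S(=O)(c1ccccc1)[C@@H:8]1[N:4]=[N:2][CH:9]=[C:1]1c1ncco1`, with a new five-membered ring of C8, N4, N2, C9 and C1, and with no formal charges left. C8 now has four single bonds, to its hydrogen, the sulfur, N4 and C1, and it is drawn as a stereocentre. C1 bears the oxazole ring, C9 bears its hydrogen, and N4 and N2 are drawn with a double bond between them.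

B3LYP-D3(BJ)/def2-SVP, gas phase, for energies, geometries and harmonic frequencies alike; in this class two molecules meet at the saddle point, and both barriers count from the separated molecules. Vibrations keep half a quantum each even at absolute zero: the zero-point energy; its change on the way to the saddle point goes into the barrier. The barrier goes from 7.4 kcal/mol in electronic energy to 8.4 kcal/mol with zero-point energy: by +1.0 kcal/mol. Over 227 counted reactions of the class: a median of +0.8 kcal/mol, +0.5 kcal/mol to +1.2 kcal/mol for four in five. A margin of 0.4 kcal/mol around the electronic barrier plus 0.8 kcal/mol took in at least four in five of these reactions: keep it for a further reaction. This reaction's own sum, 8.2 kcal/mol, misses the computed 8.4 kcal/mol by 0.2 kcal/mol: inside the margin.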